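Question: how high is the barrier of the cycloaddition `CC(=O)[C:6]#[N+:9][O-:2].CO[C:1](C)=[CH2:4]>>CO[C@:1]1(C)[O:2][N:9]=[C:6](C(C)=O)[CH2:4]1`, and how does its value depend on the level at which the energy is evaluated?

Two bonds have to be made. C6-C4 forms between the carbon of `CC(=O)[C:6]#[N+:9][O-:2]` that carries the acetyl group and the methylene end of `CO[C:1](C)=[CH2:4]`. O2-C1 forms between the oxide oxygen and the alkene carbon that bears the methoxy and methyl groups. As drawn, no bond breaks. C6-N9 drops to a double bond, and C4-C1 drops to a single bond. The product `CO[C@:1]1(C)[O:2][N:9]=[C:6](C(C)=O)[CH2:4]1` holds a ring of five atoms, with the acetyl group still on C6. At the saddle point the reacting atoms likewise form a ring of five atoms. The saddle point and the minima on both sides were optimised at B3LYP-D3(BJ)/def2-SVP in the gas phase; all other levels are single points on those geometries.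

What remains open is the size of the energies. How high is the barrier at the level of the geometries? What do the other four levels give for it? What does each give for the reaction energy?

One convention is needed before the energies: what follows is electronic energy at B3LYP-D3(BJ)/def2-SVP in the gas phase wherever nothing else is named, with each barrier counted from the separated molecules. For the barrier, on the geometries optimised at B3LYP-D3(BJ)/def2-SVP, the saddle point's and those of the minima on both sides, the barrier in electronic energy above the separated molecules in the gas phase comes to 4.5 kcal/mol at B3LYP-D3(BJ)/def2-SVP, 9.3 kcal/mol at B3LYP/6-31G(d), 7.2 kcal/mol at B3LYP-D3(BJ)/def2-TZVP, 7.7 kcal/mol at PBE0-D3(BJ)/def2-TZVP and 10.7 kcal/mol at ωB97M-V/def2-TZVP.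

Now the energy of the reaction. The optimisation level yields a reaction energy of -49.6 kcal/mol in electronic energy between the separate, relaxed molecules of the two sides at B3LYP-D3(BJ)/def2-SVP in the gas phase. The single point next in line has a reaction energy of -46.7 kcal/mol in electronic energy between the separate, relaxed molecules of the two sides at B3LYP/6-31G(d)//B3LYP-D3(BJ)/def2-SVP in the gas phase. Then comes a reaction energy of -45.2 kcal/mol in electronic energy between the separate, relaxed molecules of the two sides at B3LYP-D3(BJ)/def2-TZVP//B3LYP-D3(BJ)/def2-SVP in the gas phase. The fourth entry is a reaction energy of -53.1 kcal/mol in electronic energy between the separate, relaxed molecules of the two sides at PBE0-D3(BJ)/def2-TZVP//B3LYP-D3(BJ)/def2-SVP in the gas phase. The fifth is a reaction energy of -57.1 kcal/mol in electronic energy between the separate, relaxed molecules of the two sides at ωB97M-V/def2-TZVP//B3LYP-D3(BJ)/def2-SVP in the gas phase.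

The shifts of the barrier against the level of the geometries come in the same order. To begin, going from B3LYP-D3(BJ)/def2-SVP to B3LYP/6-31G(d)//B3LYP-D3(BJ)/def2-SVP, in electronic energy in the gas phase, raises the barrier, counted from the separated molecules, by 4.8 kcal/mol. Next, going from B3LYP-D3(BJ)/def2-SVP to B3LYP-D3(BJ)/def2-TZVP//B3LYP-D3(BJ)/def2-SVP, in electronic energy in the gas phase, raises the barrier, counted from the separated molecules, by 2.7 kcal/mol. Further, going from B3LYP-D3(BJ)/def2-SVP to PBE0-D3(BJ)/def2-TZVP//B3LYP-D3(BJ)/def2-SVP, in electronic energy in the gas phase, raises the barrier, counted from the separated molecules, by 3.2 kcal/mol. Finally, going from B3LYP-D3(BJ)/def2-SVP to ωB97M-V/def2-TZVP//B3LYP-D3(BJ)/def2-SVP, in electronic energy in the gas phase, raises the barrier, counted from the separated molecules, by 6.2 kcal/mol.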